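Exam question: for the step `C[C:5](C)=[CH:4]F.Fc1c(F)c(F)c([C:2](=[O:6])[O:7][OH:1])c(F)c1F>>C[C:5]1(C)[C@@H:4](F)[O:1]1.Fc1c(F)c(F)c([C:2]([OH:6])=[O:7])c(F)c1F`, which bonds change, in what sequence, and how high is the barrier?

C5 carries two methyl groups and is double-bonded to C4, which carries a fluorine and a hydrogen. O1 is the outer oxygen of the peroxy group; it carries H1 and is joined through O7 to C2. C2 also carries O6 as its carbonyl oxygen and sits on a ring that bears five fluorines. As drawn, from left to right, this step is an epoxidation of an alkene by a peracid (the Prilezhaev reaction). C5-O1, C4-O1 and H1-O6 form, while O1-H1 and O1-O7 break. C5-C4 drops to a single bond, O7-C2 rises to a double bond and C2-O6 drops to a single bond.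

The forecaster reasoned that the methyl groups on C5 would make the double bond more nucleophilic and that the fluorinated ring would make O1 a better electrophile. The barrier should then be low, and the transition state should come early. The forecaster reasoned that O1-O7 would stretch as the oxygen moves onto the alkene and that H1 would stay on O1 until O6 had become basic enough to pull it across. O1-O7 should therefore change before O1-H1. The hop of H1 should come on the descent behind the saddle point, and the path would then run in two stages, oxygen transfer and then proton relay.

Now the calculation. By bond order is meant the Wiberg bond order in the IAO basis. Unless something else is named, barriers are counted from the complex of the two partners and given in electronic energy, in the gas phase, at B3LYP-D3(BJ)/def2-SVP. Look at the bonds around O1: once 4% of the stretch of the path in which the bonds change lies behind, the electronic energy at B3LYP-D3(BJ)/def2-SVP in the gas phase has come to 9.3 kcal/mol above the complex of the two partners; C5-O1 measures 2.41 Å (bond order 0.06), C4-O1 measures 2.40 Å (0.07), H1-O6 measures 1.76 Å (0.09), O1-H1 measures 0.99 Å (0.76), O1-O7 measures 1.53 Å (0.86).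

Where does the transition state lie? The transition state is reached at 31% of the stretch of the path in which the bonds change. Concerning its position, the blind forecast that the transition state would be early holds: early or late is judged here by the bond orders: on average the several forming and breaking bonds have come 23% of their way at the transition state (early under 40%, late over 60%), which makes it early; the place on the way, in per cent of the stretch, is a second measure. The calculation finds a barrier that comes to 22.6 kcal/mol in electronic energy above the complex of the two partners at ωB97M-V/def2-TZVP//B3LYP-D3(BJ)/def2-SVP in the gas phase. The path itself has a barrier that comes to 14.4 kcal/mol in electronic energy above the complex of the two partners at B3LYP-D3(BJ)/def2-SVP in the gas phase. The blind forecast of 13.0 kcal/mol for the barrier in electronic energy above the complex of the two partners at B3LYP-D3(BJ)/def2-SVP in the gas phase lies 1.4 kcal/mol under the calculated value and counts as a hit.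

Do the bonds change together or one after the other? Along the path O1-O7 changes before C4-O1, and along the path C4-O1 changes before O1-H1. Along the path H1-O6 and O1-H1 change together. For O1-O7 and O1-H1, the blind forecast that O1-O7 would change before O1-H1 along the path holds: along the path O1-O7 changes before O1-H1. The forecast that the path would run in two stages does not hold: the path runs in one stage.

Back to the bonds around O1 and O6: once 98% of the stretch of the path in which the bonds change lies behind, the electronic energy at B3LYP-D3(BJ)/def2-SVP in the gas phase has come to 38.3 kcal/mol below the complex of the two partners; C5-O1 measures 1.61 Å (bond order 0.78), C4-O1 measures 1.49 Å (0.90), H1-O6 measures 1.07 Å (0.66), O1-H1 measures 1.57 Å (0.18), O1-O7 measures 2.35 Å (0.01). The point at 98% of that stretch is not the path's end: its energy stands 25.5 kcal/mol above the minimum at the product end of the path. The step has a -63.8 kcal/mol reaction energy in electronic energy between the minima at the two ends of the path at B3LYP-D3(BJ)/def2-SVP in the gas phase.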